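Which groups sit on the reacting atoms of `C[Si](C)(C)[C:3]1=[CH:7][CH2:6][S:5](=O)(=O)[CH2:2]1>>C[Si](C)(C)[C:3]([CH:7]=[CH2:6])=[CH2:2].O=[S:5]=O`? The reactant `C[Si](C)(C)[C:3]1=[CH:7][CH2:6][S:5](=O)(=O)[CH2:2]1` is a ring of five atoms, four carbons and one sulfur. S5 carries two oxygen atoms, and its two ring neighbours are the methylene carbons C2 and C6. The ring double bond joins C3 to C7. C3 bears the trimethylsilyl group, a silicon atom with three methyl groups, and C7 bears one hydrogen and no other group.

Which bonds must break? The products are `[CH2:6]=[CH:7][C:3](=[CH2:2])[Si](C)(C)C` and `O=[S:5]=O`. S5 leaves the ring with both of its oxygen atoms, and both of its bonds to ring carbons are lost: C6-S5 breaks and C2-S5 breaks. Two bonds break in this step and none forms.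

What becomes of the four carbons left behind? They remain joined as an open chain, in the sequence C2, C3, C7, C6. C6-C7 rises to a double bond, C3-C2 rises to a double bond, and C7-C3 drops to a single bond. The product is a diene with one double bond at each end of the chain.

Where does the silyl group end up? It stays on C3, which is now an inner carbon of the diene. C2 is a methylene end bonded directly to that carbon. C6 is the other methylene end, and C7 stands between it and C3. The two carbons that part from S5 thus have different neighbours as drawn: C2 is bonded to the silyl-bearing carbon, and C6 is bonded to the carbon with the single hydrogen.

How high is the barrier for taking S5 out of the ring?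

Each number in a solvent rests on single points at the gas-phase geometries, in electronic energy at B3LYP-D3(BJ)/def2-SVP, and is set against the gas phase; the barrier is counted from the minimum at the reactant end of the path; up to 0.5 kcal/mol counts as about the same.

The calculation finds a barrier of 19.2 kcal/mol in the gas phase for the loss of S5 from the ring.

In acetonitrile the conductor-like model raises the barrier by 2.2 kcal/mol and SMD raises it by 2.2 kcal/mol.

In toluene the conductor-like model raises the barrier by 1.3 kcal/mol and SMD raises it by 1.3 kcal/mol.

Of the two solvents in the conductor-like model, acetonitrile gives the higher barrier, by 0.9 kcal/mol.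

Charges are IAO charges.

The labelled atoms are the ring atoms of the reactant as drawn, C2, C3, S5, C6 and C7: C6-S5 and C2-S5 break, C6-C7 and C3-C2 rise to double bonds, and C7-C3 drops to a single bond.

Signs aside, the labelled atoms bear 0.65 e less charge at the transition state than at the reactant end of the path.

Of every 100 steps computed alike whose labelled atoms bear over 0.10 e less charge, signs aside, at the transition state, acetonitrile in the conductor-like model lowers the barrier in 31, leaves it about the same in 36 and raises it in 33: this step is one of the 33 with the higher barrier; in SMD acetonitrile raises this step's barrier. This step's gas-phase barrier is better taken from ωB97M-V/def2-TZVP, which on the same geometries gives 34.5 kcal/mol.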